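Notes to self, from the reactant end of the path, where both partners stand as drawn: `CC(=O)[C:1](=[O:4])[NH2:3].O[CH2:2][CH2:7][OH:9]>>CC(=O)[C:1]([OH:4])([NH2:3])[CH2:2]O.[O:9]=[CH2:7]`.

The left partner, `CC(=O)[C:1]([NH2:3])=[O:4]`, has an acetyl group joined to C1, and C1 carries O4 as a carbonyl oxygen and N3 as an amino group. The other partner, `O[CH2:2][CH2:7][OH:9]`, is a two-carbon diol: C2 and C7 are bonded, each carries a hydroxyl group, and the hydroxyl group on C7 is O9-H9. On the right side, in `CC(=O)[C:1]([NH2:3])([OH:4])[CH2:2]O`, C1 has four single-bonded neighbours: the acetyl carbon, N3, O4, which now bears the former H9, and C2, which keeps its own hydroxyl group. C7 and O9 leave as `C=O`.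

Read off the drawings, two bonds form, C2-C1 and H9-O4, and two break, C2-C7 and O9-H9. In the same step C1-O4 drops to a single bond and C7-O9 rises to a double bond. So C2 passes from C7 to C1 while H9 passes from O9 to O4. At the transition state six of the seven named atoms form a ring, C1, O4, H9, O9, C7 and C2, and the changing bond C1-N3 lies outside it.

Conventions for the numbers below: barriers are counted from the complex of the two partners; unless something else is named they are given in electronic energy, in the gas phase, at B3LYP-D3(BJ)/def2-SVP. Also, by bond order is meant the Wiberg bond order in the IAO basis.

Take C2-C7 and H9-O4 as the bonds to watch on the climb. 24% into the stretch of the path in which the bonds change, the electronic energy at B3LYP-D3(BJ)/def2-SVP in the gas phase stands at 58.4 kcal/mol above the complex of the two partners; C2-C1 is 2.60 Å long (bond order 0.04), H9-O4 is 1.44 Å long (0.20), C2-C7 is 2.13 Å long (0.76), O9-H9 is 1.01 Å long (0.66).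

How high is the barrier? The calculation gives an 80.8 kcal/mol barrier in electronic energy above the complex of the two partners at B3LYP-D3(BJ)/def2-SVP in the gas phase. Beside it stands an 87.9 kcal/mol barrier in electronic energy above the complex of the two partners at ωB97M-V/def2-TZVP//B3LYP-D3(BJ)/def2-SVP in the gas phase.

Where does the transition state lie? The transition state comes at 54% of the stretch of the path in which the bonds change, and judged by how far the bond changes have come, the transition state is late.

How many stages does the path have? The path runs in one stage.

Do the bonds change together or one after the other? Along the path H9-O4 changes before C2-C1, and along the path C2-C1 lags behind O9-H9. For the carbon pair, along the path C2-C1 lags behind C2-C7. For H9 between its two oxygens, along the path O9-H9 and H9-O4 change together.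

Now the saddle point, with C2-C1 and O9-H9 as the bonds to read. 54% into the stretch of the path in which the bonds change, the electronic energy at B3LYP-D3(BJ)/def2-SVP in the gas phase stands at 80.8 kcal/mol above the complex of the two partners; C2-C1 is 2.37 Å long (bond order 0.29), H9-O4 is 1.02 Å long (0.67), C2-C7 is 2.43 Å long (0.26), O9-H9 is 1.50 Å long (0.19). At 54% of that stretch the path is not yet at its end: the energy there lies 46.0 kcal/mol above the minimum at the product end of the path. Over the whole step there is a reaction energy of 34.8 kcal/mol in electronic energy between the minima at the two ends of the path at B3LYP-D3(BJ)/def2-SVP in the gas phase.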